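`[H]/[N:8]=[C:3](\C(C)(O)O)[O:6][CH2:2]C.[H][H]`

Student: How high is the barrier when dihydrogen cuts the O6-C2 bond in this molecule, and where on the path does the transition state lie?

Tutor: On seeing the structures, the forecaster reasoned that dihydrogen would be a poor reagent with a strong, unpolarized bond and no low-lying empty orbital. Let us read the drawings slowly before going on. C3 carries O6, N8 and a carbon bearing a methyl group and two hydroxyl groups. O6 also holds the ethyl group through C2, and N8 holds one hydrogen. In this step Ha goes to C2 and Hb goes to N8. C2-Ha and N8-Hb form, Hb-Ha and O6-C2 break, C3-N8 drops to a single bond, and C3-O6 rises to a double bond. The reacting atoms form a ring of six atoms at the transition state.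

The forecaster pictured hydrogen arriving at C2 with hydride-like character and a proton going to the basic nitrogen. It expected dihydrogen to need heavy stretching before any charge separation could develop. The forecaster reasoned that oxygen leaving a saturated carbon would be costly. It argued that the forming amide and the basic nitrogen would help, but it judged that they could not make up for the poor orbital match with dihydrogen. The forecaster inferred its barrier from that poor match. The forecaster expected Hb-Ha to be stretched well beyond its normal length because hydride-like transfer to carbon would need substantial polarization. It reasoned that O6-C2 would be far along in breaking because substitution at saturated carbon should run through an extended geometry. The forecaster concluded that the transition state would be late because the strongest bond should break only once the framework had moved toward products.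

Now for the calculation. Two names will help for the rest of this answer. Partner A is `[H][H]`, which bears Ha and Hb, and partner B is `[H]/[N:8]=[C:3](/[O:6][CH2:2]C)C(C)(O)O`, which bears C2, C3, O6 and N8.

Start with the height of the climb, your opening question. The level is ωB97M-V/def2-TZVP//B3LYP-D3(BJ)/def2-SVP in the gas phase and the energies are given in electronic energy, unless something else is named; a barrier is counted from the complex of the two partners. On the geometries optimised at B3LYP-D3(BJ)/def2-SVP, the saddle point's and those of the minima on both sides, the barrier in electronic energy above the complex of the two partners in the gas phase comes to 71.5 kcal/mol at B3LYP-D3(BJ)/def2-SVP, 83.6 kcal/mol at M06-2X/def2-TZVP and 80.3 kcal/mol at ωB97M-V/def2-TZVP. The blind forecast of 80.0 kcal/mol for the barrier in electronic energy above the complex of the two partners at ωB97M-V/def2-TZVP//B3LYP-D3(BJ)/def2-SVP in the gas phase lies 0.3 kcal/mol under the calculated value and counts as a hit. Over the whole step the calculation has a reaction energy in electronic energy between the minima at the two ends of the path at ωB97M-V/def2-TZVP//B3LYP-D3(BJ)/def2-SVP in the gas phase that comes to -38.7 kcal/mol.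

Where does the cost of reaching the saddle point lie? The electronic distortion energy of partner A at B3LYP-D3(BJ)/def2-SVP in the gas phase, 4.6 kcal/mol, is smaller than that of partner B, 68.7 kcal/mol. Set against that stands an electronic interaction energy of -2.0 kcal/mol between the two distorted partners at the transition state at B3LYP-D3(BJ)/def2-SVP in the gas phase.

Let us walk through the geometry, one bond at a time. Take the bond of dihydrogen: the path starts with Hb-Ha measuring 0.76 Å at the reactant end of the path and arrives at Hb-Ha measuring 0.88 Å at the transition state. The forecast of 1.10 Å for Hb-Ha is 0.22 Å longer than the calculated value. Then comes the carbon-oxygen bond at the ethyl group: the path starts with O6-C2 measuring 1.44 Å at the reactant end of the path and arrives at O6-C2 measuring 2.13 Å at the transition state. The forecast of 2.10 Å for O6-C2 is 0.03 Å shorter than the calculated value and counts as a hit. The two bonds being made stand at C2-Ha measuring 1.89 Å and N8-Hb measuring 1.51 Å.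

Your second question needs a measure of how far each bond has come. Bond orders are Wiberg bond orders in the IAO basis and charges are IAO charges, at B3LYP-D3(BJ)/def2-SVP. Around C3 the saddle point carries a bond order of 1.56 for C3-N8 at the transition state and a bond order of 1.38 for C3-O6.

Now the sequence of events. The path has a single stage. Along the path O6-C2 changes before C2-Ha, and along the path Hb-Ha and C2-Ha change together.

Last, the progress of each bond. Hb-Ha has made 35% of its change in bond order at the transition state, and O6-C2 has made 60% of its change in bond order. C2-Ha has made 25% of its change in bond order, and N8-Hb has made 30% of its change in bond order. On average the four forming and breaking bonds stand at 37% of their change in bond order. The blind forecast that the transition state would be late does not hold: the transition state is early.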